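In `C/[N:4]=[C:3](\C1CCC1)[N:5]=[N+:9]=[N-:6]>>C[n:4]1[c:3](C2CCC2)[n:5][n:9][n:6]1` we have one bond to make, N4-N6, and nothing that the drawing marks as breaking. The other changes are changes of bond order. C3-N5 gains double-bond character, N4-C3 and N5-N9 drop to single bonds, and N9-N6 gives up bond order.

Let us read the two ends slowly. On the left, C3 carries the cyclobutyl group and a chain of three nitrogens, N5, N9 and N6, and it has a double bond to N4, which carries the methyl group. The end of that chain, N6, is the atom that has to bond to N4. The product `Cn1nnnc1C1CCC1` has a five-membered ring of four nitrogens and one carbon, with the methyl group on a ring nitrogen and the cyclobutyl group on the ring carbon.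

The step drawn here, read from left to right, is an azide-tetrazole ring closure.

So what do we write on the board as the barrier? How high is the saddle point between these two structures, and counted from where? Does that number move when we keep the geometries and change the level? Does it move when we change the medium? And where does the step land?

Unless something else is named, an energy here is an electronic energy at ωB97M-V/def2-TZVP on geometries from B3LYP-D3(BJ)/def2-SVP in the gas phase, and a barrier is counted from the reactant at its lowest located minimum. For the height of the saddle point, the calculation gives a 13.7 kcal/mol barrier in electronic energy above the reactant at its lowest located minimum at ωB97M-V/def2-TZVP//B3LYP-D3(BJ)/def2-SVP in the gas phase.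

Now the starting point of the count. The path has a minimum at its reactant end, and that minimum is a starting point of its own. Beside the figure we just wrote, we put a 13.7 kcal/mol barrier in electronic energy above the minimum at the reactant end of the path at ωB97M-V/def2-TZVP//B3LYP-D3(BJ)/def2-SVP in the gas phase.

Next comes the level. We hold the structures fixed and let the energy evaluation change. In the calculation, the barrier in electronic energy above the reactant at its lowest located minimum in the gas phase, always with the saddle point and the minima on both sides as optimised at B3LYP-D3(BJ)/def2-SVP, comes to 13.2 kcal/mol at B3LYP-D3(BJ)/def2-SVP, 14.1 kcal/mol at ωB97X-D/6-311+G(d,p), 14.3 kcal/mol at ωB97X-D/def2-SVP, 15.1 kcal/mol at ωB97X-D/def2-TZVP and 13.7 kcal/mol at ωB97M-V/def2-TZVP.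

Let us now take three of those entries one at a time, each against the level of the geometries. Going from B3LYP-D3(BJ)/def2-SVP to ωB97X-D/6-311+G(d,p)//B3LYP-D3(BJ)/def2-SVP, in electronic energy in the gas phase, moves the barrier, counted from the reactant at its lowest located minimum, by 0.9 kcal/mol, which counts as about the same. Then, going from B3LYP-D3(BJ)/def2-SVP to ωB97X-D/def2-SVP//B3LYP-D3(BJ)/def2-SVP, in electronic energy in the gas phase, raises the barrier, counted from the reactant at its lowest located minimum, by 1.1 kcal/mol. And going from B3LYP-D3(BJ)/def2-SVP to ωB97X-D/def2-TZVP//B3LYP-D3(BJ)/def2-SVP, in electronic energy in the gas phase, raises the barrier, counted from the reactant at its lowest located minimum, by 1.9 kcal/mol.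

The medium is the last thing we vary, with two solvents, each in two continuum models. Going from the gas phase to a conductor-like polarizable continuum model of toluene at B3LYP-D3(BJ)/def2-SVP, in electronic energy, moves the barrier, counted from the reactant at its lowest located minimum, by 0.4 kcal/mol, which counts as about the same. Beside that, going from the gas phase to the SMD (solvation model based on density) continuum model of toluene at B3LYP-D3(BJ)/def2-SVP, in electronic energy, moves the barrier, counted from the reactant at its lowest located minimum, by 0.9 kcal/mol, which counts as about the same. For the other solvent, going from the gas phase to a conductor-like polarizable continuum model of acetonitrile at B3LYP-D3(BJ)/def2-SVP, in electronic energy, moves the barrier, counted from the reactant at its lowest located minimum, by 0.8 kcal/mol, which counts as about the same. And going from the gas phase to the SMD (solvation model based on density) continuum model of acetonitrile at B3LYP-D3(BJ)/def2-SVP, in electronic energy, lowers the barrier, counted from the reactant at its lowest located minimum, by 1.4 kcal/mol.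

That leaves the landing point of the step. The step has a reaction energy of -17.2 kcal/mol in electronic energy between the minima at the two ends of the path at B3LYP-D3(BJ)/def2-SVP in the gas phase. It also has a reaction energy of -23.7 kcal/mol in electronic energy between the minima at the two ends of the path at ωB97M-V/def2-TZVP//B3LYP-D3(BJ)/def2-SVP in the gas phase.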